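Which groups sit beside the bond that turns in these two drawings, and what does the turn cost? A methoxy group sits on the benzene ring beside that bond in both `C[O:9][c:10]1ccc[cH:4][c:1]1-[c:5]1[cH:3]sc2nc(-c3ccccc3)[cH:8][n:6]21`, compound P, and `C[O:14][c:11]1ccc[cH:12][c:13]1-[c:15]1[c:16](C#N)c(=O)[nH]c(-c2ccsc2)[cH:18]1`, compound Q. Each shows a rotation around the bond between two aromatic rings, through the flat form. The benzene side reads alike in the two drawings: a methoxy group on one neighbouring carbon and a hydrogen on the other. The partner ring is where they part. At C5 of compound P it is a five-membered ring holding sulfur, fused through N6 to a second five-membered ring that carries a phenyl group. At C15 of compound Q it is a six-membered pyridone ring, with a carbonyl, a ring nitrogen bearing hydrogen, and a thiophene ring further round. The neural network potential OrbMol v2 provided geometries and energies. Take compound P first, and follow each neighbour around the ring as you read. Of the four atoms beside the axis of compound P, C4 bears a hydrogen, C10 bears a methoxy group, C3 bears a hydrogen and N6 belongs to a fused ring. Going through the plane brings C10 of compound P past C3 and C4 past N6. The twist about C1-C5 of compound P moves from about 45° through 0° at the transition state to about 45°. The torsion angle C10-C1-C5-N6 of compound P measures 180° at the saddle. C1-C5 of compound P moves from 1.47 Å through 1.48 Å at the saddle point to 1.47 Å. Before the turn the angle C1-C5-N6 of compound P is 120°, at the saddle point 124°, after the turn 120°. Where C10 of compound P passes C3, the nearest approach is O9···H3 at 2.08 Å. Where C4 of compound P passes N6, H4···H8 closes to 1.74 Å in the transition structure. The potential imitates ωB97M-V with def2-TZVPD. Now read compound Q the same way, keeping an eye on the cyano group, which has no counterpart in the other drawing. Of the four atoms beside the axis of compound Q, C11 bears a methoxy group, C12 bears a hydrogen, C16 bears a cyano group and C18 bears a hydrogen. In the flat form of compound Q C11 lines up with C18, and C12 with C16. At the saddle point the angle between the two ring planes of compound Q comes to 0°; it is about 55° before the turn and about 55° after the turn. Where C11 of compound Q passes C18, the nearest approach is O14···H18 at 1.92 Å. A single transition state was computed for each molecule, and others may exist. With both geometries laid out, we can turn to the cost. The measure is gas-phase electronic energy, from the starting form. The two drawings give a 4.7 kcal/mol barrier for compound P and a 10.4 kcal/mol barrier for compound Q. Each barrier comes from one starting conformer only. The end of compound P lies at 0.0 kcal/mol against the start, which counts as level. The end minus the start of compound Q is 0.2 kcal/mol, too little to call one the lower. Compound Q has the higher barrier, 5.7 kcal/mol above that of compound P. Before you pin that gap on the neighbours alone, look at the far ends of each drawing: the phenyl group on the fused rings, and the carbonyl and thiophene ring on the pyridone. These molecules differ in more than the groups beside the axis.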